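Student: How does `C[C:6](=[CH2:7])[C:4](c1ccccc1Cl)=[N+:8]=[N-:3]>>C[C:6]1=[C:4](c2ccccc2Cl)[N:8]=[N:3][CH2:7]1` go, and how high is its barrier?

Tutor: Start with the bonds, read straight off the two drawings. C7-N3 forms, and it is the one new bond. Nothing is drawn as breaking. C7-C6 and C4-N8 drop to single bonds, and C6-C4 rises to a double bond. C7 is the methylene end of the alkene, and N3 is the terminal nitrogen of the diazo group. C6 carries a methyl group, and C4, the diazo carbon, carries a phenyl ring with chlorine next to its point of attachment. The product is a five-membered ring holding both nitrogens.

The step drawn here, read from left to right, is a 1,5-electrocyclisation of a vinyldiazo compound to a 3H-pyrazole.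

That leaves several open questions. How close are C7 and N3 at the saddle point? How far have the bonds around them moved by then? Does charge build up at either end of the new bond? And how high is the barrier?

By bond order is meant the Wiberg bond order in the IAO basis, by charge the IAO charge, at B3LYP-D3(BJ)/def2-SVP. The optimised saddle point shows a C7-N3 distance of 2.19 Å at the transition state, set against a C7-N3 distance of 1.47 Å at the product end of the path. The calculation has C7-N3 with a bond order of 0.43 at the transition state, and C7-N3 has covered 39% of the way to its product bond order. Around the closing ring, the same structure has C7-C6 with a bond order of 1.43, C6-C4 with a bond order of 1.35 and N8-N3 with a bond order of 2.12.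

Where does that place the structure between reactant and product? The saddle point is early, and the path has a single stage.

Now look at the two ends of the new bond. The carbon end has a charge of -0.33 e on C7 at the reactant end of the path and a charge of -0.35 e on C7 at the transition state. The nitrogen end has a charge of -0.11 e on N3 at the reactant end of the path and a charge of -0.09 e on N3 at the transition state.

Now for the height. Energies are given in free energy (harmonic, 1 atm) at ωB97M-V/def2-TZVP//B3LYP-D3(BJ)/def2-SVP in the gas phase and a barrier is counted from the minimum at the reactant end of the path, unless something else is named. The calculation gives this step a 24.8 kcal/mol barrier in free energy (harmonic, 1 atm) above the minimum at the reactant end of the path at ωB97M-V/def2-TZVP//B3LYP-D3(BJ)/def2-SVP in the gas phase.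

And where does the step end? The path closes with a -14.0 kcal/mol reaction energy in free energy (harmonic, 1 atm) between the minima at the two ends of the path at ωB97M-V/def2-TZVP//B3LYP-D3(BJ)/def2-SVP in the gas phase.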